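As drawn in `COC(=O)[C@H]1[C@H](S(C)(=O)=O)[C@:4]2(C)[N:9]=[N:3][C@H:5]1[N:1]=[N:7]2>>COC(=O)[C@H]1[C@H](S(C)(=O)=O)[C:4](C)=[N:9][N:3]=[CH:5]1.[N:1]#[N:7]`, C4 bears a methyl group and C5 a hydrogen; the ring carbon next to C4 bears a methylsulfonyl group, and the ring carbon next to C5 bears a methyl ester group. The step drawn here, read from left to right, is a retro-Diels-Alder loss of dinitrogen from the bicyclic adduct of an azine and an alkene. The left side holds one molecule, `COC(=O)[C@@H]1[C@H:5]2[N:3]=[N:9][C@:4](C)([N:7]=[N:1]2)[C@H]1S(C)(=O)=O`, a bicycle with three bridges of two atoms each between its two bridgehead carbons. C4 and C5 are those bridgeheads. One bridge is the pair N3 and N9, joined by a double bond; another is the pair N7 and N1, joined by a double bond as well; the remaining bridge is the pair of saturated carbons with the sulfonyl and ester groups. N9 and N7 are the nitrogens on C4, and N3 and N1 are those on C5. The right side holds two molecules. One is `COC(=O)[C@@H]1[CH:5]=[N:3][N:9]=[C:4](C)[C@H]1S(C)(=O)=O`, which has one six-membered ring. The other is dinitrogen, `[N:1]#[N:7]`, made up of N7 and N1. C4-N7 and N1-C5 are lost: two bonds break, and no pair of atoms that stands apart on the left is bonded on the right. N7-N1 rises to a triple bond. C4-N9 rises to a double bond and C5-N3 rises to a double bond, while N3-N9 drops to a single bond. The ring of the larger product holds C4, N9, N3 and C5 in a row, and the sulfonyl-bearing carbon and the ester-bearing carbon complete it. On the left C4 and C5 are stereocentres; on the right neither is. The geometries come from B3LYP-D3(BJ)/def2-SVP and stay the same at both levels; each reaction energy is taken between the separate, relaxed molecules of the two sides; electronic energies in the gas phase are used throughout. This step's reaction energy reads -42.1 kcal/mol at B3LYP/def2-SVP and -36.2 kcal/mol at B3LYP-D3(BJ)/def2-SVP; the shift is +5.9 kcal/mol. Over 538 counted steps of this class, the median shift is +5.4 kcal/mol and eight of ten fall between +4.8 kcal/mol and +5.9 kcal/mol; this step is among those counted and lies at the upper end of that span. With a further step of this class in hand, the estimate of the reaction energy at B3LYP-D3(BJ)/def2-SVP is the value at B3LYP/def2-SVP plus 5.4 kcal/mol, with a margin of 0.6 kcal/mol (how far the span above reaches from its median); it is the shift's spread that the margin measures: how near either level comes to the true value is another matter. This step by the rule: -42.1 kcal/mol plus 5.4 kcal/mol comes to -36.7 kcal/mol; the value computed at B3LYP-D3(BJ)/def2-SVP is -36.2 kcal/mol, 0.5 kcal/mol away, inside the margin.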